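The reactant end of the path lies before any bond has started to change: all the heavy atoms of the step still belong to one bicyclic molecule. The reaction as drawn is `N#C[C:6]1=[C:7](c2ccc(C(F)(F)F)cc2)[C@@H:3]2O[C@H:9]1[CH:2]=[CH:8]2>>N#C[c:6]1[c:7](-c2ccc(C(F)(F)F)cc2)[cH:3]o[cH:9]1.[CH:8]#[CH:2]`. The step drawn here, read from left to right, is a retro-Diels-Alder loss of an alkyne from a 7-oxanorbornadiene to a furan.

What is the reactant, atom by atom? Its two bridgeheads are C3 and C9, each carrying one hydrogen. Three bridges join them. One is the ring oxygen alone. Another runs through C7 and C6, which are joined by a double bond. The third runs through C8 and C2, also joined by a double bond, with C8 bonded to C3 and C2 bonded to C9. Each carbon bridge closes a five-membered ring with the oxygen bridge, and the two carbon bridges share a six-membered ring of carbon atoms.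

What do the reacting atoms bear? C6 carries the cyano group. C7 carries a phenyl ring with a trifluoromethyl group para to its point of attachment. C6 is bonded to C9, and C7 is bonded to C3, so each bridgehead has a different substituted carbon beside it. C2 and C8 carry one hydrogen each and no other group.

Which bonds break? Two do: C3-C8 and C9-C2. They are the two bonds that tie the bridge of C8 and C2 to the bridgeheads. No bond forms between atoms that are unbonded in the reactant, and the ring oxygen keeps its bonds to C3 and C9.

What becomes of the fragments? C2 and C8 leave with their hydrogens as acetylene, and C2-C8, a double bond in the reactant, is the triple bond of that molecule. C3, C7, C6, C9 and the oxygen stay as one five-membered ring, the furan, with the cyano group on C6, the aryl ring on C7, and hydrogens on C3 and C9. In a drawing of that ring with localised bonds, C3-C7 rises to a double bond, C6-C9 rises to a double bond, and C7-C6 drops to a single bond. All of these changes belong to the same step as the two breaks.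

Counted from the minimum at the reactant end of the path, the energies are electronic, at B3LYP-D3(BJ)/def2-SVP in the gas phase; how far a bond has come is measured by the share made of its change in Wiberg bond order from end to end of the path. The step has a barrier of 39.4 kcal/mol and a reaction energy of +13.0 kcal/mol. The saddle point has C3-C8 at 2.18 Å (bond order 0.37) and C9-C2 at 2.15 Å (bond order 0.39). At the saddle point the two breaking bonds have come 61% of their way on the mean; its class, 90 steps computed alike, has a median of 60%, with eight of ten from 59% to 62%: this step lies at the upper edge of that span, within a point of its end. Cut in two at their median reaction energy, +11.2 kcal/mol, these steps stand so: the less uphill half has its saddle points at a median of 60%, the other half at 61%: within a point of each other: in this class the two halves do not part; this step is of the more uphill half. Three classes, computed alike and ordered by their median reaction energies, each with that median and, behind it, the median of how far the bonds have come at its saddle points: a 1,3-dipolar cycloaddition of a nitrile ylide to an alkene, 166 steps: -61.9 kcal/mol, 23%; a 1,3-dipolar cycloaddition of a diazo compound to an alkene, 657 steps: -23.3 kcal/mol, 34%; this step's class, 90 steps: +11.2 kcal/mol, 60%. Within 2 points of the median of this step's class: there lie eight of ten or more of its steps, and so much a next step of the class has to allow for. At the more reliable ωB97M-V/def2-TZVP the median reaction energy for the 1,3-dipolar cycloaddition of a nitrile ylide to an alkene would be about -70 kcal/mol in place of -61.9 kcal/mol. At ωB97M-V/def2-TZVP the median reaction energy for the 1,3-dipolar cycloaddition of a diazo compound to an alkene would be about -31 kcal/mol in place of -23.3 kcal/mol.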